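Which barrier belongs to the step `C[SiH:4](C)[CH2:1]/[CH:7]=[CH:2]/c1ccccn1>>C[SiH:4](C)[C@@H:2](c1ccccn1)[CH:7]=[CH2:1]`, and how does its value depend on where the count starts and on the method used?

The bond Si4-C2 has to be made and the bond Si4-C1 has to be broken. As drawn, from left to right, this step is a 1,3-silyl shift of an allylsilane.

Read from the drawing, Si4 carries two methyl groups and one hydrogen, and it starts on the methylene carbon C1. C1 is bonded to C7, C7 is double-bonded to C2, and C2 carries the pyridine ring at the ring carbon next to nitrogen. In the product, Si4 stands on C2, which holds the ring, a hydrogen and C7, while C1 has become a methylene end. C1-C7 rises to a double bond and C7-C2 drops to a single bond. The chain of three carbons stays intact; silicon alone changes its carbon partner.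

The open questions are these. How high does the saddle point between the two structures stand? From which minimum is that height counted? How does the number move when the structures stay and the method changes? What does a continuum medium do to it? And where does the step end in energy?

An energy needs a convention: barriers are counted from the reactant at its lowest located minimum; unless something else is named they are given in electronic energy, in the gas phase, at ωB97M-V/def2-TZVP//B3LYP-D3(BJ)/def2-SVP. For this saddle point the calculation has a barrier in electronic energy above the reactant at its lowest located minimum at ωB97M-V/def2-TZVP//B3LYP-D3(BJ)/def2-SVP in the gas phase that comes to 45.2 kcal/mol.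

A second starting point exists in the minimum that the path itself reaches on its reactant side. Taking that zero, the same saddle point has a barrier in electronic energy above the minimum at the reactant end of the path at ωB97M-V/def2-TZVP//B3LYP-D3(BJ)/def2-SVP in the gas phase that comes to 44.8 kcal/mol.

The next variable is the method, with every geometry held. Keeping the structures of the saddle point and of the minima on both sides as B3LYP-D3(BJ)/def2-SVP gave them, the barrier in electronic energy above the reactant at its lowest located minimum in the gas phase is 45.4 kcal/mol at B3LYP-D3(BJ)/def2-SVP, 44.6 kcal/mol at B3LYP-D3(BJ)/def2-TZVP, 46.6 kcal/mol at ωB97X-D/def2-TZVP and 45.2 kcal/mol at ωB97M-V/def2-TZVP. With the functional kept and the basis set changed, going from B3LYP-D3(BJ)/def2-SVP to B3LYP-D3(BJ)/def2-TZVP//B3LYP-D3(BJ)/def2-SVP, in electronic energy in the gas phase, moves the barrier, counted from the reactant at its lowest located minimum, by 0.8 kcal/mol, which counts as about the same. With both changed, going from B3LYP-D3(BJ)/def2-SVP to ωB97X-D/def2-TZVP//B3LYP-D3(BJ)/def2-SVP, in electronic energy in the gas phase, raises the barrier, counted from the reactant at its lowest located minimum, by 1.2 kcal/mol.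

The continuum media come last, two models for each of two solvents. For the first solvent, going from the gas phase to a conductor-like polarizable continuum model of acetonitrile at B3LYP-D3(BJ)/def2-SVP, in electronic energy, moves the barrier, counted from the reactant at its lowest located minimum, by 0.5 kcal/mol, which counts as about the same. With the second model, going from the gas phase to the SMD (solvation model based on density) continuum model of acetonitrile at B3LYP-D3(BJ)/def2-SVP, in electronic energy, moves the barrier, counted from the reactant at its lowest located minimum, by 0.2 kcal/mol, which counts as about the same. Turning to the other solvent, going from the gas phase to a conductor-like polarizable continuum model of toluene at B3LYP-D3(BJ)/def2-SVP, in electronic energy, moves the barrier, counted from the reactant at its lowest located minimum, by 0.2 kcal/mol, which counts as about the same. With its second model, going from the gas phase to the SMD (solvation model based on density) continuum model of toluene at B3LYP-D3(BJ)/def2-SVP, in electronic energy, moves the barrier, counted from the reactant at its lowest located minimum, by 0.3 kcal/mol, which counts as about the same.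

What remains is the end of the step, the structure on the right of the drawing. The step has a reaction energy in electronic energy between the minima at the two ends of the path at ωB97M-V/def2-TZVP//B3LYP-D3(BJ)/def2-SVP in the gas phase that comes to 2.9 kcal/mol. It also has a reaction energy in electronic energy between the minima at the two ends of the path at B3LYP-D3(BJ)/def2-SVP in the gas phase that comes to 4.3 kcal/mol.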